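`[N-:8]=[N+:1]=[O:7].CC(C)O[C:6]1=[CH:9]CCCC1`

Notes on this step, for later. Two bonds have to be made: O7-C6 and N8-C9. C6-C9 drops to a single bond, and O7-N1 drops to a single bond. N8-N1 is drawn double on both sides.

The whole thing, with labels on the reacting atoms: `[N-:8]=[N+:1]=[O:7].CC(C)O[C:6]1=[CH:9]CCCC1>>CC(C)O[C@:6]12CCCC[C@H:9]1[N:8]=[N:1][O:7]2`.

The step drawn here, read from left to right, is a 1,3-dipolar cycloaddition of nitrous oxide to an alkene.

Reading the left side: N8, N1 and O7 form a chain with N1 in the middle. N1 carries the formal plus charge, N8 carries the formal minus charge, and O7 is the uncharged end. The other partner has a six-membered ring with one alkene in it. Its two alkene carbons are C6 and C9. C6 carries the isopropoxy group, and C9 carries one hydrogen. The other four ring atoms are methylene carbons, and the drawing leaves them untouched.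

Reading the right side: C6 now has the isopropoxy oxygen, O7, C9 and a ring methylene on it. C9 has N8, its hydrogen and two ring carbons. The chain of N8, N1 and O7 is still there, with N8 double-bonded to N1 and N1 singly bonded to O7. Neither N1 nor N8 carries a formal charge any more. The product holds a five-membered ring fused to the six-membered one. Its members are C6, C9, N8, N1 and O7.

Two conventions for everything that comes next. Unless something else is named, an energy here is an electronic energy at B3LYP-D3(BJ)/def2-SVP in the gas phase and a barrier is counted from the complex of the two partners. By bond order is meant the Wiberg bond order in the IAO basis, by charge the IAO charge.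

Start with O7-C6 and N8-C9: 4% into the stretch of the path in which the bonds change, the electronic energy at B3LYP-D3(BJ)/def2-SVP in the gas phase stands at 17.7 kcal/mol above the complex of the two partners; O7-C6 is 2.53 Å long (bond order 0.05), N8-C9 is 2.39 Å long (0.09).

Where does the transition state lie? The transition state is reached at 37% of the stretch of the path in which the bonds change. How far have the bond changes come there? Judged by how far the bond changes have come at the transition state, 36% on average (under 40% early, over 60% late), the transition state is early; the per cent of the stretch says where it lies on the way, which is another measure.

How high is the transition state on the way to O7-C6 and N8-C9? The calculation gives a barrier of 27.2 kcal/mol above the complex of the two partners, in electronic energy at B3LYP-D3(BJ)/def2-SVP in the gas phase. Right beside it stands a barrier of 32.3 kcal/mol above the complex of the two partners, in electronic energy at ωB97M-V/def2-TZVP//B3LYP-D3(BJ)/def2-SVP in the gas phase.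

Do O7-C6 and N8-C9 change together or one after the other? Along the path N8-C9 changes before O7-C6. N8-C9 reaches half of its change at 38% of the stretch of the path in which the bonds change, and O7-C6 reaches half of its change at 66% of that stretch. The path has a single stage.

Now O7-C6 and N8-C9 again: 74% into the stretch of the path in which the bonds change, the electronic energy at B3LYP-D3(BJ)/def2-SVP in the gas phase stands at 13.1 kcal/mol above the complex of the two partners; O7-C6 is 1.91 Å long (bond order 0.52), N8-C9 is 1.55 Å long (0.91).

At 74% of that stretch the path is not yet at its end: the energy there lies 16.3 kcal/mol above the minimum at the product end of the path. The calculation finds a -3.2 kcal/mol reaction energy between the minima at the two ends of the path, in electronic energy at B3LYP-D3(BJ)/def2-SVP in the gas phase.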